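The cyano compound `N#Cc1cc(F)cc(F)c1` is the same in both reactions, with its two fluorines on the ring and its carbon-nitrogen triple bond, and the job done on it is the same too: an azide adds across that triple bond. With labels, the 4-chlorophenyl member is drawn `Clc1ccc([N:8]=[N+:1]=[N-:7])cc1.Fc1cc(F)cc([C:5]#[N:4])c1>>Fc1cc(F)cc(-[c:5]2[n:8](-c3ccc(Cl)cc3)[n:1][n:7][n:4]2)c1` and the methyl member is drawn `C[N:8]=[N+:1]=[N-:7].Fc1cc(F)cc([C:5]#[N:4])c1>>C[n:8]1[n:1][n:7][n:4][c:5]1-c1cc(F)cc(F)c1`. In each, two bonds form, N8-C5 and N7-N4, and the drawn product carries a ring of five atoms: C5, N8, N1, N7 and N4. N1 stands in the middle of the azide chain and takes neither of the new bonds.

The one thing changed is the group on N8: a 4-chlorophenyl ring in one reaction, a methyl group in the other. That group sits directly on a reacting atom: N8 is one end of the new bond to C5. The far end of the azide, N7, lies two atoms away from it. How high is the barrier in each member, and what does the swap do to it? For the energies, here the level is ωB97M-V/def2-TZVP//B3LYP-D3(BJ)/def2-SVP in the gas phase, energies are told in electronic energy and a barrier is measured from the separated molecules, save where something else is named. Going from the 4-chlorophenyl member to the methyl member lowers the barrier in electronic energy above the separated molecules at ωB97M-V/def2-TZVP//B3LYP-D3(BJ)/def2-SVP in the gas phase by 1.3 kcal/mol, from 25.5 kcal/mol to 24.2 kcal/mol.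

Now the two transition states, looked at bond by bond. For this part, by bond order is meant the Wiberg bond order in the IAO basis, by charge the IAO charge, at B3LYP-D3(BJ)/def2-SVP. The place to begin is the new bond on the changed atom, N8-C5, held up against its companion N7-N4. Which of the two has come further in the 4-chlorophenyl member? At the transition state of the 4-chlorophenyl member, N8-C5 and N7-N4 are about equally far along. How evenly do the two new bonds change in each member? The synchronicity at the transition state of the 4-chlorophenyl member, 0.98, is larger than that at the transition state of the methyl member, 0.90. And where on the path do the two saddle points stand? The transition state is early in both members.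

What of the overall progress of the new bonds and the charges on the reacting atoms? The two members are about the same in the mean share of their change in bond order that the two forming bonds have made, the charge on N8, the charge on N7 and the charge on C5, all at the transition state. That leaves N4, the nitrogen of the cyano compound, at the end of the new bond from N7. What charge does it carry in each member? The charge on N4 at the transition state of the 4-chlorophenyl member, -0.24 e, is more positive than that at the transition state of the methyl member, -0.27 e.

Where does the step end, once the ring is closed? The reaction energy in electronic energy between the separate, relaxed molecules of the two sides at ωB97M-V/def2-TZVP//B3LYP-D3(BJ)/def2-SVP in the gas phase for the 4-chlorophenyl member, -30.8 kcal/mol, is higher than that for the methyl member, -34.8 kcal/mol. One more pair of barrier values remains. The barrier in electronic energy above the separated molecules at B3LYP-D3(BJ)/def2-SVP in the gas phase for the methyl member, 19.6 kcal/mol, is lower than that for the 4-chlorophenyl member, 21.1 kcal/mol.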